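`CC(=O)OC[c:7]1[c:3]([O:11][CH2:1][CH:13]=[CH2:10])[cH:6][cH:2][cH:12][cH:9]1>>CC(=O)OC[C:7]1=[CH:9][CH:12]=[CH:2][C@@H:6]([CH2:10][CH:13]=[CH2:1])[C:3]1=[O:11]` and `COC[c:7]1[c:3]([O:11][CH2:1][CH:13]=[CH2:10])[cH:6][cH:2][cH:12][cH:9]1>>COC[C:7]1=[CH:9][CH:12]=[CH:2][C@@H:6]([CH2:10][CH:13]=[CH2:1])[C:3]1=[O:11]`

Taken from left to right as drawn, the one reaction is a Claisen-type [3,3]-sigmatropic rearrangement of an allyl vinyl or allyl aryl ether, sulfide or amine and so is the other.

Both reactions start from the same allyl ether unit on a benzene ring. On the left-hand side of each, ring carbon C3 bears the ether oxygen O11; O11 is bonded to the methylene carbon C1, and C1 to C13, which is doubly bonded to the terminal carbon C10. C6, one ring neighbour of C3, carries a hydrogen, and C7, the other neighbour, carries the side chain. The right-hand side of each is a cyclohexadienone: C3 is a ketone carbon, and C6 is a saturated ring carbon bearing a hydrogen and an allyl chain, attached through C10 and ending in C1. For both members, C6-C10 forms and O11-C1 breaks. C3-O11 rises to a double bond, and so does C1-C13, while C13-C10 drops to a single bond. In the ring, C2-C12 and C7-C9 each rise to a double bond; C6-C3, C3-C7, C6-C2 and C12-C9 each drop to a single bond. The one changed group stands on C7: the acetoxymethyl member has a methylene carbon bonded to the oxygen of an acetate there, and the methoxymethyl member has a methylene carbon bonded to the oxygen of a methoxy unit. On both sides of each reaction, C7 is an end of C3-C7, next to C3, the carbon bearing O11, and two ring bonds from C6. None of the bonds named here lies within the group.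

Neither the kind of energy nor the medium changes: each number is an electronic reaction energy in the gas phase; at neither level is a structure relaxed again: reactants and products stand as optimised at B3LYP-D3(BJ)/def2-SVP; both reaction energies are defined alike: the difference between the reactant and the product, each at its lowest located minimum, with the left-hand side subtracted; which member has the lower, that is the more negative, reaction energy is said only for differences above 1.0 kcal/mol. Taken at B3LYP/def2-SVP, the reaction energy is 11.7 kcal/mol in the acetoxymethyl member's case and 9.0 kcal/mol in the methoxymethyl member's: the methoxymethyl member is lower in reaction energy by 2.7 kcal/mol. At B3LYP-D3(BJ)/def2-SVP, 9.4 kcal/mol is computed as the reaction energy of the acetoxymethyl member, 8.9 kcal/mol as that of the methoxymethyl member; the two differ by 0.5 kcal/mol: too close to call. On paper, the methoxymethyl member's reaction forwards and the acetoxymethyl member's backwards add up to an exchange, whose energy is the methoxymethyl member's reaction energy less the acetoxymethyl member's. The step from B3LYP/def2-SVP to B3LYP-D3(BJ)/def2-SVP changes the reaction energy of the acetoxymethyl member by -2.3 kcal/mol and that of the methoxymethyl member by -0.1 kcal/mol; with its sign, the difference is -2.7 kcal/mol before and -0.5 kcal/mol after the change, 2.2 kcal/mol apart. Within the class (1,479 counted pairs from 1,517 reactions), this change of level shifts a reaction energy by 1.5 kcal/mol and the difference within a pair by 0.7 kcal/mol, median sizes; in eight pairs out of ten the difference changes by at most 1.5 kcal/mol; a lower member can be named at B3LYP/def2-SVP in 1,088 pairs: at B3LYP-D3(BJ)/def2-SVP the same member is lower in 931, the other in 5, and the call is too close in 152; that count includes this pair. If a further pair from the class is to be judged, no correction is applied: the difference at B3LYP/def2-SVP is taken over at B3LYP-D3(BJ)/def2-SVP, and eight times out of ten that misses by 1.5 kcal/mol or less; the ranking is kept in 931 of 1,088 ranked pairs; the 0.7 kcal/mol of a difference compares with 1.5 kcal/mol for a reaction energy on its own: at least double; the counts compare one setting with the other and give no verdict on either level. Carried over unchanged, this pair's difference would be off by 2.2 kcal/mol, outside the 1.5 kcal/mol allowed; the methoxymethyl member lies lower at B3LYP/def2-SVP, while at B3LYP-D3(BJ)/def2-SVP no lower member can be named.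

How often such an estimate holds was counted on some computed cases of the class; for further cases it may hold less often.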